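Start from the drawing, with what sits on or next to the reacting atoms: `c1ccc(O[C:10]([CH:6]=[C:2]=[O:8])=[O:1])cc1.C[C:7]#[CH:5]>>C[c:7]1[c:2](=[O:8])[cH:6][c:10](Oc2ccccc2)[o:1][cH:5]1`. The step drawn here, read from left to right, is a [4+2] cycloaddition of an alpha-oxoketene with an alkyne to a 4H-pyran-4-one.

The left-hand molecule, `c1ccc(O[C:10]([CH:6]=[C:2]=[O:8])=[O:1])cc1`, has a chain of three carbons: C10, C6 and C2. C2 is the ketene carbon, with double bonds to O8 and to C6 and no other substituent. C6 carries one hydrogen. C10 is the ester carbon: it bears O1 as its carbonyl oxygen, and the phenoxy group sits on it through the unlabelled oxygen. The phenyl ring of that group stays outside the list of changing bonds.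

The partner, `C[C:7]#[CH:5]`, is propyne. C5 is the terminal alkyne carbon and carries one hydrogen, C7 is the internal alkyne carbon and carries the methyl group, and a triple bond joins the two.

Read along the left-hand molecule, the atoms O1, C10, C6 and C2 form a row of four, with O1 and C2 as its two ends. Those ends are the atoms that take up the alkyne. Two bonds form: O1-C5 and C2-C7. The oxygen end therefore meets the alkyne carbon with the hydrogen, and the ketene carbon meets the alkyne carbon with the methyl group. C5-C7 drops to a double bond. C6-C2 drops to a single bond, O1-C10 drops to a single bond, and C10-C6 rises to a double bond.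

New in `C[c:7]1[cH:5][o:1][c:10](Oc2ccccc2)[cH:6][c:2]1=[O:8]` is a six-membered ring containing O1 as its ring oxygen. The methyl group on C7 stands next to the ring carbonyl at C2, and the phenoxy group on C10 stands next to O1.

Both barriers count from the separated molecules, at B3LYP-D3(BJ)/def2-SVP in the gas phase, with geometries and harmonic frequencies of that level; in this class two molecules meet at the saddle point. Added here is the change in zero-point energy, the energy that a molecule's vibrations keep even at absolute zero. A correction of +1.2 kcal/mol leads from 18.5 kcal/mol in electronic energy to 19.7 kcal/mol with zero-point energy. 239 reactions of the class are counted: their median correction is +1.0 kcal/mol, and four of five run from +0.7 kcal/mol to +1.3 kcal/mol. For a further reaction of the class: its electronic barrier plus 1.0 kcal/mol, margin 0.3 kcal/mol: enough in at least four of five counted reactions. This reaction's own sum, 19.5 kcal/mol, misses the computed 19.7 kcal/mol by 0.2 kcal/mol: inside the margin. B3LYP-D3(BJ)/def2-SVP puts this step's electronic barrier too low: on the same geometries ωB97M-V/def2-TZVP gives 26.6 kcal/mol.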